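`C[N:9](C)C.C#C[CH2:6][Br:2]`

Study notes on one step, for later. N9 carries three methyl groups and nothing else, and it has no formal charge as drawn. C6 is a methylene carbon with two neighbours besides its hydrogens: Br2 on one side and an alkyne carbon on the other. That alkyne ends in a terminal carbon with one hydrogen on it.

Written out, the step is `C[N:9](C)C.C#C[CH2:6][Br:2]>>C#C[CH2:6][N+:9](C)(C)C.[Br-:2]`. As drawn, from left to right, this step is a Menshutkin reaction (an amine with an alkyl halide).

Reading the two sides against each other, two bonds change, and both sit at C6: N9-C6 forms and C6-Br2 breaks. Count the carbons on N9: three on the left, four on the right, and on the right N9 has a formal positive charge. Br2 stands alone on the right as an anion. C6 keeps its two hydrogens and its bond to the alkyne carbon on both sides, and the triple bond stands in both drawings. The three methyl groups on N9 also come through as drawn. So two neutral molecules go in, and a cation and an anion come out. The drawings leave the energies and the positions along the path open.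

Conventions for the numbers: what follows is electronic energy at B3LYP-D3(BJ)/ma-def2-SVP (with p functions on hydrogen) in a conductor-like polarizable continuum model of acetonitrile wherever nothing else is named, with each barrier counted from the complex of the two partners; the geometries were optimised in that medium too. Bond orders are Wiberg bond orders in the IAO basis. The path has a single stage.

Take the two bonds at C6, N9-C6 and C6-Br2: 25% into the stretch of the path in which the bonds change, the electronic energy at B3LYP-D3(BJ)/ma-def2-SVP (with p functions on hydrogen) in a conductor-like polarizable continuum model of acetonitrile stands at 4.5 kcal/mol above the complex of the two partners; N9-C6 is 2.45 Å long (bond order 0.17), C6-Br2 is 2.31 Å long (0.63).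

Where does the transition state lie? In the calculation, the transition state lies at 34% of the stretch of the path in which the bonds change. How far have the two bonds moved in bond order there? On the computed path, the two forming and breaking bonds have made 33% of their change in bond order at the transition state, on average: by that measure (under 40% early, over 60% late) it is early; where it lies on the way, in per cent of the stretch, is another measure. How high is the barrier? The computed path has a barrier of 4.9 kcal/mol in electronic energy above the complex of the two partners at B3LYP-D3(BJ)/ma-def2-SVP (with p functions on hydrogen) in a conductor-like polarizable continuum model of acetonitrile. Beside it stands a barrier of 11.4 kcal/mol in electronic energy above the complex of the two partners at ωB97M-V/def2-TZVP//B3LYP-D3(BJ)/ma-def2-SVP (with p functions on hydrogen) in a conductor-like polarizable continuum model of acetonitrile.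

Now the atoms around C6 again, N9 on one side and Br2 on the other: 97% into the stretch of the path in which the bonds change, the electronic energy at B3LYP-D3(BJ)/ma-def2-SVP (with p functions on hydrogen) in a conductor-like polarizable continuum model of acetonitrile stands at 18.5 kcal/mol below the complex of the two partners; N9-C6 is 1.67 Å long (bond order 0.82), C6-Br2 is 2.96 Å long (0.05).

The point at 97% of that stretch is not the path's end: its energy stands 11.3 kcal/mol above the minimum at the product end of the path. The calculation gives a reaction energy in electronic energy between the minima at the two ends of the path at B3LYP-D3(BJ)/ma-def2-SVP (with p functions on hydrogen) in a conductor-like polarizable continuum model of acetonitrile that comes to -29.8 kcal/mol.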